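`[CH2:6]=[N+:7]=[N-:4].COC(OC)[CH:9]=[C:8](C)C`

The question: what does changing the group on C9 from cyclopentyl to dimethoxymethyl do to the barrier and the transition state of the addition `[CH2:6]=[N+:7]=[N-:4].COC(OC)[CH:9]=[C:8](C)C>>COC(OC)[C@H:9]1[N:4]=[N:7][CH2:6][C:8]1(C)C`?

The dipole is `[CH2:6]=[N+:7]=[N-:4]`, and the two alkenes are `COC([CH:9]=[C:8](C)C)OC` and `C[C:8](C)=[CH:9]C1CCCC1`. In both alkenes, C9 carries the varied group and one hydrogen, while its neighbour C8 carries two methyl groups. C8 and C9 are joined by the double bond, and each of them gains a bond: C6-C8 forms at the methylene end of the dipole and N4-C9 forms at the terminal nitrogen. The product is a ring of five atoms: C6, N7, N4, C9 and C8. C8-C9 and C6-N7 each drop to a single bond. The change sits directly on a reacting atom; everything else in the two pairs is the same.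

The forecaster judged that the sizes of the two groups would roughly cancel. It reasoned that a nucleophilic dipole would add more readily to an alkene made electron-poor. The cyclopentyl group was expected to act as a plain alkyl donor and to weaken the interaction of the dipole with the alkene's empty orbital. The forecaster expected the two oxygen atoms of the dimethoxymethyl group to withdraw electron density through the bonds and to lower that orbital. The forecaster thought this effect would be inductive and moderate. The forecaster concluded that the dimethoxymethyl member would have the lower barrier, and it guessed a definite gap between the two members.

Unless the sentence names something else, read every energy as electronic energy at ωB97M-V/def2-TZVP on geometries from B3LYP-D3(BJ)/def2-SVP in the gas phase and every barrier as measured from the separated molecules. On the order of the two barriers, the blind forecast that the dimethoxymethyl member would have the lower barrier holds: the barrier in electronic energy above the separated molecules at ωB97M-V/def2-TZVP//B3LYP-D3(BJ)/def2-SVP in the gas phase for the dimethoxymethyl member, 16.9 kcal/mol, is lower than that for the cyclopentyl member, 20.4 kcal/mol. The blind forecast of 1.5 kcal/mol for the gap by which the dimethoxymethyl member would lie below the other, both barriers taken in electronic energy above the separated molecules at ωB97M-V/def2-TZVP//B3LYP-D3(BJ)/def2-SVP in the gas phase, came out 2.0 kcal/mol too small, which counts as a hit. In the calculation, the barrier in electronic energy above the separated molecules at ωB97M-V/def2-TZVP//B3LYP-D3(BJ)/def2-SVP in the gas phase of the cyclopentyl member lies 3.5 kcal/mol above that of the dimethoxymethyl member.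

The bond orders are of Wiberg's kind, in the IAO basis and the charges are IAO charges, at B3LYP-D3(BJ)/def2-SVP. Turning to the saddle points, the transition state is early in both members. The group stands on C9, the atom that takes N4. The next bonds to ask about are N4-C9 and C6-C8, and then the charges around them. The two members are about the same in the share of its change in bond order that C6-C8 has made, the share of its change in bond order that N4-C9 has made, the charge on C6, the charge on N4 and the charge on C8, all at the transition state. The atom that carries the varied group is C9, and here the charge on C9 at the transition state of the dimethoxymethyl member, -0.22 e, is more negative than that at the transition state of the cyclopentyl member, -0.17 e.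

For the finished ring, the reaction energy in electronic energy between the separate, relaxed molecules of the two sides at ωB97M-V/def2-TZVP//B3LYP-D3(BJ)/def2-SVP in the gas phase for the dimethoxymethyl member, -40.0 kcal/mol, is lower than that for the cyclopentyl member, -38.4 kcal/mol. A final look goes to the geometries' own method, where the barrier in electronic energy above the separated molecules at B3LYP-D3(BJ)/def2-SVP in the gas phase for the dimethoxymethyl member, 13.6 kcal/mol, is lower than that for the cyclopentyl member, 16.5 kcal/mol.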